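Let us put the step on the board: `CC(C)(c1ccc(Cl)cc1)[C:8]#[CH:9].C[S:2][OH:5]>>CC(C)(c1ccc(Cl)cc1)[C:8](=[CH2:9])[S@:2](C)=[O:5]`. Look at the triple bond. C9 carries a single hydrogen, and C8 is attached to a quaternary carbon bearing two methyl groups and a chlorophenyl ring. In the other molecule, S2 carries a methyl group and O5, and O5 carries H5. Partner A is `[CH:9]#[C:8]C(C)(C)c1ccc(Cl)cc1`, which bears C8 and C9, and partner B is `C[S:2][OH:5]`, which bears H5, S2 and O5. The step drawn here, read from left to right, is a syn addition of a sulfenic acid to an alkyne over five centres, giving the vinyl sulfoxide.

Reading the two sides against each other, we see two bonds form, C9-H5 and C8-S2, and one break, O5-H5. C9-C8 drops to a double bond, and S2-O5 rises to a double bond. All of this is drawn in one step, which leaves us with several questions. How long are these three bonds at the saddle point? How far has each one come? Which partner gives electrons, and what does it cost to bend each partner into shape?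

Start with the geometry. The optimised saddle point has C9-H5 at 1.46 Å and C8-S2 at 2.37 Å and O5-H5 at 1.15 Å at the transition state. For scale, the ends of the path have O5-H5 measuring 0.98 Å at the reactant end of the path, with C9-H5 measuring 1.10 Å at the product end of the path and C8-S2 measuring 1.86 Å.

To follow the progress of each bond we turn to bond orders, and bond orders are Wiberg bond orders in the IAO basis and charges are IAO charges, at B3LYP-D3(BJ)/def2-SVP. In the calculation, C9-H5 has made 37% of its change in bond order at the transition state, and O5-H5 has made 38% of its change in bond order. For the new bond to sulfur, C8-S2 has made 47% of its change in bond order. Now the hydrogen on its way across: along the path O5-H5 and C9-H5 change together. Taking the whole path, along the path the bonds change in one stage, and the transition state is central.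

Which way does charge move? At the saddle point, partner B has given up 0.17 e of charge at the transition state, and partner A has taken up 0.17 e of charge at the transition state. The frontier orbitals of the separate partners stand beside that: the gap from the HOMO of partner B to the LUMO of partner A at B3LYP-D3(BJ)/def2-SVP, 5.5 eV, is smaller than the gap from the HOMO of partner A to the LUMO of partner B at B3LYP-D3(BJ)/def2-SVP, 6.5 eV.

Next come the energies, and unless something else is named, barriers are counted from the separated molecules and given in electronic energy, in the gas phase, at ωB97X-D/def2-SVP//B3LYP-D3(BJ)/def2-SVP. What does the bending cost each partner? Here the electronic distortion energy of partner A at B3LYP-D3(BJ)/def2-SVP in the gas phase, 21.2 kcal/mol, is larger than that of partner B, 17.6 kcal/mol. Bringing in the contact between the bent partners, the 21.2 kcal/mol of electronic energy to distort partner A, the 17.6 kcal/mol of electronic energy to distort partner B and the electronic interaction energy of -35.4 kcal/mol between them add up to the barrier of 3.4 kcal/mol in electronic energy above the separated molecules at B3LYP-D3(BJ)/def2-SVP in the gas phase.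

How high is the climb, then? The calculation arrives at an 8.6 kcal/mol barrier above the separated molecules, in electronic energy at ωB97X-D/def2-SVP//B3LYP-D3(BJ)/def2-SVP in the gas phase. And where does the step end? It closes with a -26.0 kcal/mol reaction energy between the separate, relaxed molecules of the two sides, in electronic energy at ωB97X-D/def2-SVP//B3LYP-D3(BJ)/def2-SVP in the gas phase.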